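Two bonds change in `COc1ccc([N:3]2[CH2:9][C:8]2(C#N)C#N)cc1>>COc1ccc([N+:3](=[CH2:9])[C-:8](C#N)C#N)cc1`: C8-C9 breaks, and N3-C9 rises to a double bond. The reactant holds a three-membered ring of one nitrogen and two carbons. In that ring, N3 carries an aryl group with a methoxy substituent in the para position, C8 carries both cyano groups, and C9 is a methylene carbon. Once the ring is open, N3 remains bonded to both carbons, and C9 is a methylene end attached to N3. The product bears a formal positive charge on N3 and a formal negative charge on C8. The aryl ring, the methoxy group and the two cyano groups keep their bonds as drawn. As drawn, from left to right, this step is a ring opening of an aziridine to an azomethine ylide.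

How high is the barrier of this step? One saddle point can be quoted as several different numbers, all correct, so the quantity has to be defined before a value means anything. What does each level give on the same geometries, what does a surrounding medium change, and where does the step end? Barriers are counted from the reactant at its lowest located minimum; unless something else is named they are given in electronic energy, in the gas phase, at ωB97M-V/def2-TZVP//B3LYP-D3(BJ)/def2-SVP. For this step the calculation arrives at a 31.7 kcal/mol barrier in electronic energy above the reactant at its lowest located minimum at ωB97M-V/def2-TZVP//B3LYP-D3(BJ)/def2-SVP in the gas phase.

The saddle point and the two minima can stay in place while the energy is evaluated anew. Side by side, the barrier in electronic energy above the reactant at its lowest located minimum in the gas phase, always with the saddle point and the minima on both sides as optimised at B3LYP-D3(BJ)/def2-SVP, comes to 23.8 kcal/mol at B3LYP-D3(BJ)/def2-SVP, 24.9 kcal/mol at B3LYP/6-31G(d), 32.4 kcal/mol at M06-2X/6-31G(d), 31.8 kcal/mol at M06-2X/def2-TZVP and 31.7 kcal/mol at ωB97M-V/def2-TZVP. The differences can also be stated against the level of the geometries themselves. In electronic energy in the gas phase, the change from B3LYP-D3(BJ)/def2-SVP to B3LYP/6-31G(d)//B3LYP-D3(BJ)/def2-SVP raises the barrier, counted from the reactant at its lowest located minimum, by 1.1 kcal/mol. Likewise, in electronic energy in the gas phase, the change from B3LYP-D3(BJ)/def2-SVP to M06-2X/6-31G(d)//B3LYP-D3(BJ)/def2-SVP raises the barrier, counted from the reactant at its lowest located minimum, by 8.6 kcal/mol. In the same way, in electronic energy in the gas phase, the change from B3LYP-D3(BJ)/def2-SVP to M06-2X/def2-TZVP//B3LYP-D3(BJ)/def2-SVP raises the barrier, counted from the reactant at its lowest located minimum, by 8.0 kcal/mol.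

Last comes the surrounding medium, treated for two solvents with two continuum models each. For the first solvent, going from the gas phase to a conductor-like polarizable continuum model of acetonitrile at B3LYP-D3(BJ)/def2-SVP, in electronic energy, lowers the barrier, counted from the reactant at its lowest located minimum, by 1.9 kcal/mol. The second model of that solvent adds a further value: going from the gas phase to the SMD (solvation model based on density) continuum model of acetonitrile at B3LYP-D3(BJ)/def2-SVP, in electronic energy, lowers the barrier, counted from the reactant at its lowest located minimum, by 1.7 kcal/mol. For the other solvent, going from the gas phase to a conductor-like polarizable continuum model of toluene at B3LYP-D3(BJ)/def2-SVP, in electronic energy, moves the barrier, counted from the reactant at its lowest located minimum, by 0.9 kcal/mol, which counts as about the same. Its second model completes the set: going from the gas phase to the SMD (solvation model based on density) continuum model of toluene at B3LYP-D3(BJ)/def2-SVP, in electronic energy, lowers the barrier, counted from the reactant at its lowest located minimum, by 1.3 kcal/mol.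

Where does the step lead? The step has a reaction energy in electronic energy between the minima at the two ends of the path at B3LYP-D3(BJ)/def2-SVP in the gas phase that comes to -3.2 kcal/mol. It also has a reaction energy in electronic energy between the minima at the two ends of the path at ωB97M-V/def2-TZVP//B3LYP-D3(BJ)/def2-SVP in the gas phase that comes to 5.1 kcal/mol.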